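`O=[N+]([O-])c1ccc(C[C:4]#[CH:5])cc1.Cl[B:1](Cl)[Cl:9]`

The question: how high is the barrier of the step below, and how does that number change with the level of theory and the medium?

In the alkyne, C5 is the terminal carbon and carries one hydrogen. C4 carries a methylene group, which links it to a benzene ring with a nitro group at the position opposite. In the other molecule, B1 carries three chlorine atoms, one of them Cl9.

The step as drawn is `O=[N+]([O-])c1ccc(C[C:4]#[CH:5])cc1.Cl[B:1](Cl)[Cl:9]>>O=[N+]([O-])c1ccc(C/[C:4](=[CH:5]/[Cl:9])[B:1](Cl)Cl)cc1`.

As drawn, from left to right, this step is a haloboration of an alkyne, boron and the halogen adding to one side over four centres.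

Two bonds form and one breaks: C4-B1 forms, C5-Cl9 forms and B1-Cl9 breaks. The triple bond C4-C5 drops to a double bond. In the product, C4 bears the boron with its two remaining chlorine atoms, and C5 bears Cl9 and its hydrogen.

The structures alone give no number for any of this, and three questions stay open. How high is the saddle point between these two ends? How far does that figure move between levels on the same geometries? What does a continuum solvent do to it?

Throughout, what follows is electronic energy at ωB97M-V/def2-TZVP on geometries from B3LYP-D3(BJ)/def2-SVP in the gas phase, with each barrier counted from the separated molecules, wherever nothing else is named. The step has a barrier of 19.3 kcal/mol above the separated molecules, in electronic energy at ωB97M-V/def2-TZVP//B3LYP-D3(BJ)/def2-SVP in the gas phase.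

Now the second question, with the geometries left untouched. Side by side, the barrier in electronic energy above the separated molecules in the gas phase, always with the saddle point and the minima on both sides as optimised at B3LYP-D3(BJ)/def2-SVP, comes to 14.2 kcal/mol at B3LYP-D3(BJ)/def2-SVP, 11.7 kcal/mol at PBE0-D3(BJ)/def2-SVP, 21.7 kcal/mol at ωB97X-D/def2-TZVP and 19.3 kcal/mol at ωB97M-V/def2-TZVP. Two shifts from the level that supplied the geometries can be stated on their own. Set against B3LYP-D3(BJ)/def2-SVP, PBE0-D3(BJ)/def2-SVP//B3LYP-D3(BJ)/def2-SVP lowers the barrier, counted from the separated molecules, by 2.5 kcal/mol; both barriers are in electronic energy in the gas phase. In the other direction, set against B3LYP-D3(BJ)/def2-SVP, ωB97X-D/def2-TZVP//B3LYP-D3(BJ)/def2-SVP raises the barrier, counted from the separated molecules, by 7.5 kcal/mol; both barriers are in electronic energy in the gas phase.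

The medium comes last, and three continuum calculations answer the third question. Going from the gas phase to a conductor-like polarizable continuum model of acetonitrile at B3LYP-D3(BJ)/def2-SVP, in electronic energy, lowers the barrier, counted from the separated molecules, by 4.2 kcal/mol. With a second model of the same solvent, going from the gas phase to the SMD (solvation model based on density) continuum model of acetonitrile at B3LYP-D3(BJ)/def2-SVP, in electronic energy, lowers the barrier, counted from the separated molecules, by 4.0 kcal/mol. For the other solvent, going from the gas phase to a conductor-like polarizable continuum model of toluene at B3LYP-D3(BJ)/def2-SVP, in electronic energy, lowers the barrier, counted from the separated molecules, by 2.1 kcal/mol.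

What remains is where the step leads, from the alkyne and the boron compound to the chlorinated alkene that carries boron.

The step has a reaction energy that comes to -12.8 kcal/mol between the minima at the two ends of the path, in electronic energy at B3LYP-D3(BJ)/def2-SVP in the gas phase.

The path shows a reaction energy that comes to -11.5 kcal/mol between the minima at the two ends of the path, in electronic energy at ωB97M-V/def2-TZVP//B3LYP-D3(BJ)/def2-SVP in the gas phase.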